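Start with what you can read off the drawing, the groups on and next to the reacting atoms: `C[Se@:6](=[O:4])[CH2:5]/[CH:1]=[CH:9]/c1cccc(C#N)c1>>C[Se:6][O:4][C@H:9](c1cccc(C#N)c1)[CH:1]=[CH2:5]`. As drawn, from left to right, this step is a [2,3]-sigmatropic rearrangement of an allylic sulfoxide or selenoxide (the Mislow-Evans type). What do you see on the left? The reactant is a selenoxide with a stereocentre at selenium: Se6 carries a methyl group, a double bond to O4 and a single bond to the methylene carbon C5. C5 stands next to the double bond between C1 and C9, and C9 bears a benzene ring with a cyano group in the meta position. Which bonds change? C5-Se6 breaks and C9-O4 forms. C1-C5 rises to a double bond, while C9-C1 and Se6-O4 each drop to a single bond. At the saddle point, the reacting atoms form a ring of five atoms. And on the right? The product has a stereocentre at C9, which carries a hydrogen, the benzene ring, O4 and C1, and C5 is now a terminal methylene carbon.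

The zero of every barrier is the reactant at its lowest located minimum; nothing was optimised in a solvent model: the gas-phase geometries are kept, and the energy in such a model is computed on them as they are; every barrier here is an electronic energy at B3LYP-D3(BJ)/def2-SVP. For this step a barrier of 8.2 kcal/mol in the gas phase stands beside one of 11.1 kcal/mol in a conductor-like polarizable continuum model of acetonitrile: the change of medium shifts the barrier by +2.9 kcal/mol. In the class as counted, 157 steps, the same change of medium shifts the barrier by +2.8 kcal/mol in the median, and by +1.9 kcal/mol to +3.4 kcal/mol in eight of ten; this step, itself counted, lies within that span. When a further step of the class is taken up, add 2.8 kcal/mol to the value in the gas phase, and the result estimates that step's barrier in the conductor-like model of acetonitrile, in most cases within 0.9 kcal/mol, the span's greatest distance from the median; the margin speaks of the shift alone and leaves open whether the continuum model is right. Carried out on this step, the rule gives 8.2 kcal/mol plus 2.8 kcal/mol, that is 11.0 kcal/mol; computed in the conductor-like model of acetonitrile, the barrier is 11.1 kcal/mol, a distance of 0.1 kcal/mol, inside the margin; the barrier in the gas phase, left as it is, lies 2.9 kcal/mol from the value computed in the conductor-like model of acetonitrile.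

How often such an estimate holds was counted on some computed cases of the class; for further cases it may hold less often.

This step's gas-phase barrier is better taken from ωB97M-V/def2-TZVP, which on the same geometries gives 16.2 kcal/mol.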